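The forecaster saw the drawn structures, the bonds that change, the level, the medium and what was asked; it saw no energy, no length and no bond order from the calculation. The step as drawn is `Cc1ccc([C:8](=O)[O:7]/[C:3](C)=[N:9]/C)cc1>>Cc1ccc([C:8](=O)[N:9](C)[C:3](C)=[O:7])cc1`. The step drawn here, read from left to right, is a Mumm rearrangement.

On the left, C8 is the carbonyl carbon that carries the para-methylphenyl group, and it is bonded to O7. O7 is bonded to C3, and C3 is double-bonded to N9, which carries a methyl group. On the right, N9 is bonded to both C8 and C3, and C3 is double-bonded to O7. N9-C8 forms and O7-C8 breaks, while C3-O7 rises to a double bond and C3-N9 drops to a single bond.

The forecaster reasoned that N9 would attack C8 while O7 released that carbon. It pictured N9, C3, O7 and C8 closed into one ring at the transition state. The forecaster judged the reaction strongly downhill, and it reasoned that bending those four atoms into the ring would be costly. It expected that cost to outweigh the driving force in setting the barrier. The forecaster assumed that the para-methylphenyl group would slightly disfavour attack at C8. The ring should force both partial bonds to intermediate lengths. The forecaster expected N9-C8 to be somewhat longer than O7-C8 because the nitrogen would not yet have engaged on a downhill path. The forecaster concluded that the transition state would be central.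

The calculation locates a saddle point with a single imaginary frequency of 379i cm-1. The optimised product has N9-C8 at 1.42 Å at the product end of the path, and the saddle point has N9-C8 at 1.88 Å at the transition state. The forecast of 1.85 Å for N9-C8 is 0.03 Å shorter than the calculated value and counts as a hit. The breaking bond starts as O7-C8 at 1.40 Å at the reactant end of the path. The saddle point has O7-C8 at 1.77 Å at the transition state. The forecast of 1.65 Å for O7-C8 is 0.12 Å shorter than the calculated value and counts as a hit.

Now the energies: what follows is electronic energy at ωB97X-D/def2-TZVP on geometries from B3LYP-D3(BJ)/def2-SVP in the gas phase wherever nothing else is named, with each barrier counted from the minimum at the reactant end of the path. The step as a whole comes with a reaction energy of -15.8 kcal/mol in electronic energy between the minima at the two ends of the path at ωB97X-D/def2-TZVP//B3LYP-D3(BJ)/def2-SVP in the gas phase. The climb to the saddle point comes out as a barrier of 19.4 kcal/mol in electronic energy above the minimum at the reactant end of the path at ωB97X-D/def2-TZVP//B3LYP-D3(BJ)/def2-SVP in the gas phase. The blind forecast of 30.0 kcal/mol for the barrier in electronic energy above the minimum at the reactant end of the path at ωB97X-D/def2-TZVP//B3LYP-D3(BJ)/def2-SVP in the gas phase lies 10.6 kcal/mol over the calculated value.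

How far have the bonds come at this point? For what follows, charges are IAO charges and bond orders are Wiberg bond orders in the IAO basis, at B3LYP-D3(BJ)/def2-SVP. The two reacting bonds at C8 show a bond order of 0.44 for N9-C8 at the transition state and a bond order of 0.48 for O7-C8. Around C3 the structure has a bond order of 1.28 for C3-O7 and a bond order of 1.56 for C3-N9. Along the path, N9 carries a charge of -0.33 e on N9 at the reactant end of the path and then a charge of -0.26 e on N9 at the transition state. O7 carries a charge of -0.36 e on O7 at the reactant end of the path and then a charge of -0.44 e on O7 at the transition state. C8 carries a charge of 0.53 e on C8 at the reactant end of the path and then a charge of 0.49 e on C8 at the transition state. N9-C8 has covered 41% of the way to its product bond order; O7-C8 has covered 47% of the way to its product bond order. The two forming and breaking bonds have made 44% of their change in bond order on average, with a synchronicity of 0.93 at the transition state. Of the stretching of the two forming and breaking bonds in the imaginary mode, N9-C8 makes up 44%. On the character of the saddle point, the blind forecast that the transition state would be central holds: this is a central transition state.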